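On seeing `[CH3:7][O:4][CH:2]1[CH2:9][CH2:1]1` drawn beside `[O:4]=[CH2:7]` and `[CH3:1][CH:2]=[CH2:9]`, the forecaster thought of a retro-ene reaction in which a bond of the three-membered ring would play the part of the alkene pi bond. Let us put the drawing on the board ourselves. H7 sits on the methyl carbon C7, C7 is bonded to O4, O4 to the ring carbon C2, and C2 closes the small ring with C9 and C1. Between the reactant and the products, C7-H7 breaks, C1-H7 forms, O4-C2 breaks and C9-C1 breaks. The reacting atoms make a ring of six.

Now the reasoning. The forecaster argued that breaking two sigma bonds at once while handing a hydrogen from one carbon to another should be costly. It reasoned that neither end of the hydrogen transfer would be stabilised, which is probably mistaken, since the ether oxygen can stabilise the C7 end. Against that, the forecaster reasoned that opening the small ring and making two pi bonds should bring the cost down. It thought that the six-atom arrangement could be reached without much reshaping of the molecule. From this the forecaster expected a barrier above that of an ordinary open-chain retro-ene reaction.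

On geometry, the forecaster expected C9-C1 to be stretched but not severed, since it thought that the ring bond would loosen easily. The forecaster judged O4-C2 to be the stronger bond and expected it to be stretched less. With both breaking bonds partly extended and both pi bonds partly made, the forecaster expected a central transition state.

The energies at B97-D3/def2-mSVP are electronic energies with zero-point energy in the gas phase, each side as the set optimised it, the molecules of a side together as one complex: the energies and the saddle point come from the data set of Grambow, Pattanaik and Green, which checked that the motion of the imaginary mode fits the bonds that change and reports no path followed down from the saddle point. Ours, at B3LYP-D3(BJ)/def2-SVP on the set's geometries, are the bond orders (Wiberg, IAO basis), the IAO charges and any energy named at that level.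

We look at the saddle point bond by bond. The calculation gives a C9-C1 distance of 1.52 Å in the reactant and an O4-C2 distance of 1.40 Å. At the saddle point it gives C1-H7 at 1.47 Å and C7-H7 at 1.29 Å and O4-C2 at 1.69 Å and C9-C1 at 2.25 Å at the transition state. On how far each has come in bond order: C9-C1 stands at 58% of its change in bond order, and O4-C2 stands at 39% of its change in bond order. For the hydrogen, C7-H7 stands at 40% of its change in bond order, and C1-H7 stands at 38% of its change in bond order. Across the four, the four forming and breaking bonds have made 44% of their change in bond order on average, and the calculation gives a synchronicity of 0.89 at the transition state. The two bonds that gain double-bond character show a bond order of 1.20 for C7-O4 at the transition state and a bond order of 1.33 for C2-C9.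

Then the energies. The calculation gives a 57.7 kcal/mol barrier above the reactant. Beside it stands a -5.6 kcal/mol reaction energy. For the way back it gives a reverse barrier above the products' complex that comes to 63.4 kcal/mol.

Now we go through the items one by one. On the ring bond: the blind forecast of 2.05 Å for C9-C1 at the transition state is 0.20 Å shorter than the calculated value. On the ether bond: the forecast of 1.90 Å for O4-C2 is 0.21 Å longer than the calculated value. On the place of the transition state: the blind forecast that the transition state would be central holds: the transition state is central. On the height: the blind forecast of 52.0 kcal/mol for the barrier lies 5.7 kcal/mol under the calculated value.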